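`CC(C)(C)O/[CH:7]=[CH:6]\[O:8][CH2:4][CH:1]=[CH2:9]`

C7-C9 has to be made and O8-C4 has to be broken, in one step, with one saddle point between the two ends. With labels, the reaction is `CC(C)(C)O/[CH:7]=[CH:6]\[O:8][CH2:4][CH:1]=[CH2:9]>>CC(C)(C)O[C@@H:7]([CH2:9][CH:1]=[CH2:4])[CH:6]=[O:8]`.

Start with the reactant, `CC(C)(C)O/[CH:7]=[CH:6]\[O:8][CH2:4][CH:1]=[CH2:9]`. It is an ether with two different arms on O8. One arm is a three-carbon chain: C4 is the methylene attached to O8, C1 is the middle carbon with one hydrogen, and C9 is the methylene end, double-bonded to C1. The other arm is a two-carbon unit: C6 sits on O8 and is double-bonded to C7, and each of these two carbons has one hydrogen. C7 carries the tert-butoxy group through that group's own oxygen, so the double bond has an oxygen on each end. It is drawn (Z), with that oxygen and O8 on the same side. The tert-butoxy group on C7 is the one substituent on the reacting atoms; C6, C4, C1 and C9 have only hydrogens besides their chain neighbours.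

Reading from C7 through C6, O8, C4 and C1 to C9 gives the reacting atoms, and at the saddle point they form a chair-shaped ring of six atoms. The other bonds of that ring change order in the same step: C6-O8 rises to a double bond, C4-C1 rises to a double bond, C7-C6 drops to a single bond, and C1-C9 drops to a single bond.

The product, `CC(C)(C)O[C@@H:7]([CH2:9][CH:1]=[CH2:4])[CH:6]=[O:8]`, is an open-chain aldehyde. Its carbon chain runs C6, C7, C9, C1, C4. C6 and O8 are the aldehyde group at one end. C7 is now a saturated stereocentre next to it, with four different groups: a hydrogen, the tert-butoxy group, the aldehyde carbon C6 and the methylene C9. The tert-butoxy group stays on C7 on both sides of the arrow. C9 is now the methylene link between C7 and C1, and C1 and C4 are the terminal alkene at the other end, with C4 as its methylene.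

A card of this reaction's class is counted over 51 reactions that we have computed ourselves, each with a path that joins its two ends; each is, as drawn, a Claisen-type [3,3]-sigmatropic rearrangement of an allyl vinyl or allyl aryl ether, sulfide or amine; all of them are computed here along the path that passes through a chair-shaped saddle point, start from a 1-substituted allyl vinyl ether, and vary in the (Z) group on the end carbon of the vinyl part. At ωB97M-V/def2-TZVP//B3LYP-D3(BJ)/def2-SVP in the gas phase, all energies are electronic; a barrier counts from the minimum at the reactant end of the path. The card's median barrier is 31.1 kcal/mol, and eight of ten of its barriers lie between 29.6 kcal/mol and 32.0 kcal/mol. The card's test on itself: each member is left out in turn and given the median of the others; the mean absolute error is 0.8 kcal/mol, and 94% of the estimates lie within two kcal/mol. This reaction's own estimate, made without it, is 31.2 kcal/mol. Computed for this reaction itself, the barrier is 29.8 kcal/mol. Against the card's middle eight tenths this barrier lies inside the span. The estimate missed by 1.4 kcal/mol, too high; that is larger than the card's mean error of 0.8 kcal/mol. At the saddle point, C7-C9: between 2.38 Å and 2.48 Å in eight of ten of the card's reactions, 2.42 Å by the card's estimate, 2.47 Å in the calculation; O8-C4: between 1.93 Å and 2.01 Å in eight of ten of the card's reactions, 1.98 Å by the card's estimate, 2.02 Å in the calculation. By how far its bonds have changed, this is a central transition state.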